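Let's start from the drawing, and from what sits on each ring atom: `c1ccc(O[C@H:6]2[N:5]=[CH:7][CH2:9]2)cc1>>c1ccc(O/[CH:6]=[N:5]\[CH:7]=[CH2:9])cc1`. The reactant is a four-membered ring of one nitrogen and three carbons. What hangs on that ring? C6 carries the phenoxy group through its oxygen, along with one hydrogen, and it is bonded to N5 and C9. N5 carries no hydrogen and stands between C6 and C7. C7 bears one hydrogen and is joined to N5 by the one double bond of the ring. C9 is the ring's methylene, with two hydrogens, and it links C7 to C6. So the phenoxy group sits on a carbon next to the nitrogen, and the methylene is the neighbour of that same carbon.

Now read the product. Where has the ring gone? You have an open chain: the phenoxy oxygen on C6, then N5, then C7, then C9 as a methylene end. Compare the hydrogens and you find that every carbon keeps the count it had, so no hydrogen moves. Which bond has to go? C9 and C6 are joined on the left and apart on the right, so C9-C6 breaks. How do the double bonds change? N5-C6 rises to a double bond. C9-C7 rises to a double bond. C7-N5 drops to a single bond. The phenyl ring is drawn alike on both sides. So one ring bond breaks, no new pair of atoms is joined, and the chain ends up with two double bonds where the ring had one.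

What does it cost to open this ring? Energies are electronic, at B3LYP-D3(BJ)/def2-SVP; the barrier is counted from the minimum at the reactant end of the path; each number in a solvent rests on single points at the gas-phase geometries and is set against the gas phase; 0.5 kcal/mol or less counts as about the same. For this ring opening, the calculation gives a barrier of 37.3 kcal/mol in the gas phase. Acetonitrile raises the barrier by 0.8 kcal/mol in the conductor-like model and raises it by 1.8 kcal/mol in SMD. Toluene raises the barrier by 0.4 kcal/mol in the conductor-like model and raises it by 1.3 kcal/mol in SMD: the first counts as about the same as in the gas phase. In the conductor-like model the barrier comes out about the same in acetonitrile and in toluene: 0.4 kcal/mol apart. Charges are IAO charges. The labelled atoms are C6, N5, C7 and C9, the atoms of the drawn ring, where C9-C6 breaks, N5-C6 and C9-C7 rise to double bonds and C7-N5 drops to a single bond. Signs aside, the labelled atoms bear 0.19 e more charge at the transition state than at the reactant end of the path. Of every 100 steps computed alike whose labelled atoms bear over 0.10 e more charge, signs aside, at the transition state, acetonitrile in the conductor-like model lowers the barrier in 64, leaves it about the same in 21 and raises it in 15: this step is one of the 15 with the higher barrier; in SMD acetonitrile raises this step's barrier.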